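Which bonds have to be made and broken in `N#Cc1cccc([S@:4](=O)[O:5][CH2:9][CH:7]=[CH2:6])c1>>N#Cc1cccc([S@@:4](=O)([CH2:6][CH:7]=[CH2:9])=[O:5])c1`? You have to form C6-S4 and break C9-O5. The step drawn here, read from left to right, is a [2,3] rearrangement of an allyl sulfinate to an allyl sulfone. Take the left side. What is the reactant? It is the allyl sulfinate: S4 carries a benzene ring, one doubly bonded oxygen and a singly bonded O5. On that ring you find a cyano group, meta to S4. O5 carries the allyl chain through C9, a methylene carbon. C9 is joined to C7, which bears one hydrogen, and C7 is double-bonded to the methylene end C6. Now take the right side. What is the product? It is the allyl sulfone: S4 carries the cyano-bearing ring, two doubly bonded oxygens and the chain through C6. Which other bonds change in the drawing? C6-C7 drops to a single bond, C7-C9 rises to a double bond, and O5-S4 rises to a double bond. Where does that leave O5? You now find it bound to S4 alone, and C9 has become the methylene end of the chain.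

One set of geometries, optimised at B3LYP-D3(BJ)/def2-SVP, serves both levels; the energies are electronic, in the gas phase; each reaction energy is taken between the reactant and the product, each at its lowest located minimum. From M06-2X/def2-TZVP to ωB97M-V/def2-TZVP this step's reaction energy goes from -11.2 kcal/mol to -13.3 kcal/mol: a shift of -2.1 kcal/mol. Over 97 counted steps of this class, the shift has a median of -2.1 kcal/mol, eight of ten from -2.4 kcal/mol to -1.8 kcal/mol; this step is among those counted and lies inside that span. Given a further step of the class, the reaction energy at ωB97M-V/def2-TZVP is estimated as the one at M06-2X/def2-TZVP less 2.1 kcal/mol, give or take 0.3 kcal/mol, as far as that span reaches from the median; that margin is on the change of level alone. Worked on this step, -11.2 kcal/mol less 2.1 kcal/mol makes -13.3 kcal/mol: the value at ωB97M-V/def2-TZVP, to the tenth.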